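The reactant `O=C1CC=C(c2cccnc2)C1` is a five-membered ring that holds a ketone and one double bond. With the reacting atoms labelled it reads `c1cncc([C:4]2=[CH:3][CH2:1][C:5](=[O:2])[CH2:9]2)c1`. The carbonyl carbon C5 bears the oxygen O2 and is flanked by two methylene groups, C1 and C9. C1 is joined to the ring's alkene carbon C3, which carries one hydrogen. C9 is joined to the other alkene carbon, C4, and C4 carries the pyridyl ring, attached through a carbon that is not next to the ring nitrogen. The pyridyl group thus sits on one reacting atom only, and the two sides of the carbonyl group are not alike as drawn.

The products are carbon monoxide, `[C-:5]#[O+:2]`, and an open-chain diene, `[CH2:1]=[CH:3][C:4](=[CH2:9])c1cccnc1`. Reading from one side of the equation to the other, C1-C5 breaks and C9-C5 breaks, so that C5 leaves with O2, and C5-O2 rises to a triple bond. In the hydrocarbon part, C1-C3 rises to a double bond and C4-C9 rises to a double bond, while C3-C4 drops to a single bond. The pyridyl group stays on C4 and ends up on an inner carbon of the diene. The whole change is written as `c1cncc([C:4]2=[CH:3][CH2:1][C:5](=[O:2])[CH2:9]2)c1>>[O+:2]#[C-:5].c1cncc([C:4]([CH:3]=[CH2:1])=[CH2:9])c1`.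

The saddle point for this step and the minima on both sides of it were optimised at B3LYP-D3(BJ)/def2-SVP in the gas phase; every other level discussed below was applied as a single point to those structures. Two questions are open. How high is the barrier to the release of carbon monoxide from this ring? And how much does that number depend on the level that is named beside it?

A convention is needed before any energy is quoted: barriers are counted from the reactant at its lowest located minimum; unless something else is named they are given in electronic energy, in the gas phase, at B3LYP-D3(BJ)/def2-SVP. For the full set of levels, the barrier in electronic energy above the reactant at its lowest located minimum in the gas phase, always with the saddle point and the minima on both sides as optimised at B3LYP-D3(BJ)/def2-SVP, comes to 54.7 kcal/mol at B3LYP-D3(BJ)/def2-SVP, 50.8 kcal/mol at B3LYP-D3(BJ)/def2-TZVP, 53.9 kcal/mol at M06-2X/6-311+G(d,p), 54.2 kcal/mol at M06-2X/def2-TZVP, 62.8 kcal/mol at ωB97X-D/def2-SVP and 58.8 kcal/mol at ωB97X-D/def2-TZVP.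

The reaction energies form a separate series. The geometry's own level yields a reaction energy in electronic energy between the separate, relaxed molecules of the two sides at B3LYP-D3(BJ)/def2-SVP in the gas phase that comes to 32.0 kcal/mol. Next stands a reaction energy in electronic energy between the separate, relaxed molecules of the two sides at B3LYP-D3(BJ)/def2-TZVP//B3LYP-D3(BJ)/def2-SVP in the gas phase that comes to 25.2 kcal/mol. The following two levels return a reaction energy in electronic energy between the separate, relaxed molecules of the two sides at M06-2X/6-311+G(d,p)//B3LYP-D3(BJ)/def2-SVP in the gas phase that comes to 25.4 kcal/mol and a reaction energy in electronic energy between the separate, relaxed molecules of the two sides at M06-2X/def2-TZVP//B3LYP-D3(BJ)/def2-SVP in the gas phase that comes to 25.2 kcal/mol. The remaining pair provides a reaction energy in electronic energy between the separate, relaxed molecules of the two sides at ωB97X-D/def2-SVP//B3LYP-D3(BJ)/def2-SVP in the gas phase that comes to 35.8 kcal/mol and a reaction energy in electronic energy between the separate, relaxed molecules of the two sides at ωB97X-D/def2-TZVP//B3LYP-D3(BJ)/def2-SVP in the gas phase that comes to 29.4 kcal/mol.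

What remains is the shift of the barrier against the geometry's own level, taken in the same order. In electronic energy in the gas phase, the change from B3LYP-D3(BJ)/def2-SVP to B3LYP-D3(BJ)/def2-TZVP//B3LYP-D3(BJ)/def2-SVP lowers the barrier, counted from the reactant at its lowest located minimum, by 3.9 kcal/mol. In electronic energy in the gas phase, the change from B3LYP-D3(BJ)/def2-SVP to M06-2X/6-311+G(d,p)//B3LYP-D3(BJ)/def2-SVP moves the barrier, counted from the reactant at its lowest located minimum, by 0.8 kcal/mol, which counts as about the same. In electronic energy in the gas phase, the change from B3LYP-D3(BJ)/def2-SVP to M06-2X/def2-TZVP//B3LYP-D3(BJ)/def2-SVP moves the barrier, counted from the reactant at its lowest located minimum, by 0.5 kcal/mol, which counts as about the same. In electronic energy in the gas phase, the change from B3LYP-D3(BJ)/def2-SVP to ωB97X-D/def2-SVP//B3LYP-D3(BJ)/def2-SVP raises the barrier, counted from the reactant at its lowest located minimum, by 8.2 kcal/mol. In electronic energy in the gas phase, the change from B3LYP-D3(BJ)/def2-SVP to ωB97X-D/def2-TZVP//B3LYP-D3(BJ)/def2-SVP raises the barrier, counted from the reactant at its lowest located minimum, by 4.1 kcal/mol.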